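`c1ccc(C[C:4](=[O:8])[CH2:2][SiH3:9])nc1`

The bonds at stake are Si9-O8 and Si9-C2, in the reaction `c1ccc(C[C:4](=[O:8])[CH2:2][SiH3:9])nc1>>c1ccc(C[C:4]([O:8][SiH3:9])=[CH2:2])nc1`. As drawn, from left to right, this step is a 1,3-shift of a silyl group from carbon to oxygen. The reactant is a ketone: its carbonyl carbon C4 holds O8 by a double bond and has a methylene group on either side. One of these methylene groups is C2, which carries the silyl group through Si9, and Si9 bears three hydrogens. The other methylene group links C4 to a pyridine ring, at the ring carbon next to the ring nitrogen. In the reactant, O8 has no bond to silicon, and the chain from Si9 to O8 runs through C2 and C4. In the product, a silyl enol ether, Si9-O8 is the new bond, and O8 now bridges C4 and the silyl group. C4-O8 drops to a single bond and C2-C4 rises to a double bond. C2 has lost Si9 and is a terminal methylene end bearing two hydrogens. The geometries come from B3LYP-D3(BJ)/def2-SVP; the barriers, electronic energies in the gas phase, count from the reactant at its lowest located minimum. -0.8 kcal/mol: by so much this step's barrier moves from M06-2X/def2-TZVP, 30.6 kcal/mol, to ωB97M-V/def2-TZVP, 29.8 kcal/mol. For that change the class's median is -0.7 kcal/mol over 169 steps computed alike; eight of ten lie between -1.0 kcal/mol and -0.4 kcal/mol; this step lies inside that span. The barrier at M06-2X/def2-TZVP with the class's median added came within 0.3 kcal/mol of the barrier at ωB97M-V/def2-TZVP in eight of ten or more of these steps: allow for as much on a next step of the class. For this step the sum of 30.6 kcal/mol and the median is 29.9 kcal/mol; the barrier at ωB97M-V/def2-TZVP is 29.8 kcal/mol, 0.1 kcal/mol away, within the allowance; without the median the distance is 0.8 kcal/mol. The 169 steps counted do not include this step.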